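Student: In `C/[CH:1]=[C:6](/O)[C:2](=[O:5])[NH:4]O>>C[C@@H:1]([C:6](O)=[C:2]=[O:5])[NH:4]O`, how does the nitrogen get from one carbon to the other, and what does the trip cost?

Start with what the drawing shows. The reactant `C/[CH:1]=[C:6](/O)[C:2](=[O:5])[NH:4]O` carries N4 on the carbonyl carbon C2, and N4 bears a hydroxyl group and a hydrogen. C2 is double-bonded to O5 and joined to C6. C6 carries a hydroxyl group of its own and is double-bonded to C1, which holds a methyl group and a hydrogen. In the product `C[C@H:1]([NH:4]O)[C:6](O)=[C:2]=[O:5]` the nitrogen sits on C1. So N4-C1 forms and N4-C2 breaks. C6-C1 drops to a single bond, and C2-C6 rises to a double bond, which leaves C2 doubly bonded on both sides. The reacting atoms N4, C2, C6 and C1 make a ring of four atoms at the transition state.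

What would one expect from the structures alone? The forecaster reasoned that a shift through a four-membered arrangement should be costly. It reasoned that C1 should be a poor partner for the nitrogen lone pair, and that the nitrogen should migrate without any special help. The forecaster judged the product's cumulated unit to be much less stable than the amide-type carbonyl, so the step should run strongly upward in energy. From this it expected a transition state lying toward the product. The forecaster thought that the bond to C2 would loosen ahead of closure at C1, because stretching it would let the developing fragment and the oxygen lone pairs stabilise C2. It held that bonding at C1 at the start would disturb the enol conjugation with nothing to compensate. The path should therefore show two recognisable stages over a single transition state.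

Now walk along the path. Two conventions are needed. For energies, barriers are counted from the minimum at the reactant end of the path; unless something else is named they are given in electronic energy, in the gas phase, at B3LYP-D3(BJ)/def2-SVP. For bonding, bond orders are Wiberg bond orders in the IAO basis and charges are IAO charges.

Look at the top of the profile and at how the nitrogen stands between its two carbons there. The calculation gives that at 48% of the stretch of the path in which the bonds change the electronic energy at B3LYP-D3(BJ)/def2-SVP in the gas phase is 68.5 kcal/mol above the minimum at the reactant end of the path, with N4-C1 at 1.92 Å (bond order 0.53), N4-C2 at 1.53 Å (0.82). This top is the transition state, and on its position the blind forecast that the transition state would be late does not hold: judged by how far the bond changes have come, the transition state is central.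

Next, go to the product end of the stretch and look at the same two bonds again. There the calculation gives that at 99% of the stretch of the path in which the bonds change the electronic energy at B3LYP-D3(BJ)/def2-SVP in the gas phase is 38.6 kcal/mol above the minimum at the reactant end of the path, with N4-C1 at 1.47 Å (bond order 0.97), N4-C2 at 2.32 Å (0.10).

How is the change spread over the path? On the profile's form, the blind forecast that the path would run in two stages does not hold: the path runs in one stage. On the sequence of the two bonds to nitrogen, the forecast that N4-C2 would change before N4-C1 along the path has the numbers leaning against it: at the transition state they put N4-C1 ahead, though not by enough on every measure for a firm call.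

That leaves the cost. The calculation gives a 68.5 kcal/mol barrier in electronic energy above the minimum at the reactant end of the path at B3LYP-D3(BJ)/def2-SVP in the gas phase. A second treatment on the same geometry gives a 68.4 kcal/mol barrier in electronic energy above the minimum at the reactant end of the path at ωB97M-V/def2-TZVP//B3LYP-D3(BJ)/def2-SVP in the gas phase. On the height, the blind forecast of 49.0 kcal/mol for the barrier in electronic energy above the minimum at the reactant end of the path at B3LYP-D3(BJ)/def2-SVP in the gas phase came out 19.5 kcal/mol too low.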